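Before trusting any account of this reaction, it is worth asking what the drawings alone settle. The first partner, `C[C:3]#[N+:5][CH2-:1]`, is a chain of three reacting atoms: the methylene end C1 carries a formal negative charge, N5 a formal positive charge, and C3 bears a methyl group. The second partner, `CO/[CH:2]=[CH:9]/C=O`, has a double bond between C2 and C9. A methoxy group sits on C2, and a formyl group sits on C9. The product, `CO[C@@H:2]1[C:3](C)=[N:5][CH2:1][C@H:9]1C=O`, is a five-membered ring.

What has to happen to the bonds? C3-C2 forms, and C1-C9 forms. C2-C9 drops to a single bond, and C3-N5 drops from a triple to a double bond. The methoxy carbon thus ends up next to the methyl-bearing carbon, and the formyl-bearing carbon next to the methylene group.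

The drawings leave several things open. Where along the path does the transition state lie? How high is it? Do the two new bonds change together or one after the other? Each of these needs a number or a computed fact.

Two conventions must be fixed before any value means anything. For energies, unless something else is named, an energy here is an electronic energy at B3LYP-D3(BJ)/def2-SVP in the gas phase, and a barrier is counted from the complex of the two partners. For the bonds, the bond orders are of Wiberg's kind, in the IAO basis and the charges are IAO charges.

Now walk the path from the reactant end, watching the two carbon-carbon distances side by side. On the way up to the saddle point, at 24% of the stretch of the path in which the bonds change the electronic energy at B3LYP-D3(BJ)/def2-SVP in the gas phase is 4.9 kcal/mol above the complex of the two partners, with C3-C2 at 2.45 Å (bond order 0.14), C1-C9 at 3.08 Å (0.05).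

Where is the top? According to the calculation, the transition state lies at 42% of the stretch of the path in which the bonds change. How high is it? The optimised saddle point, in which the formyl group is s-cis to the reacting C2-C9 double bond, stands for a barrier in electronic energy above the complex of the two partners at B3LYP-D3(BJ)/def2-SVP in the gas phase that comes to 6.2 kcal/mol. A sceptic asks at once whether a second method says something else; a single-point energy on the same geometry yields a barrier in electronic energy above the complex of the two partners at ωB97M-V/def2-TZVP//B3LYP-D3(BJ)/def2-SVP in the gas phase that comes to 6.9 kcal/mol.

What about the sequence of the two new bonds? Here the computed bond orders decide: along the path C3-C2 changes before C1-C9.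

What remains is to look at the ring close to the product end, again at both new bonds and at the energy: at 98% of the stretch of the path in which the bonds change the electronic energy at B3LYP-D3(BJ)/def2-SVP in the gas phase is 39.3 kcal/mol below the complex of the two partners, with C3-C2 at 1.54 Å (bond order 0.94), C1-C9 at 1.78 Å (0.85).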